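The forecaster began from this drawing: `COC(=O)[C:10]1=[CH:1][C@@H:2]2[C:8](=O)[O:7][C@H:6]1[C:4](c1cccs1)=[CH:3]2>>COC(=O)[c:10]1[cH:1][cH:2][cH:3][c:4](-c2cccs2)[cH:6]1.O=[C:8]=[O:7]`. It thought at once of the lactone bridge lifting away as carbon dioxide, leaving the six-membered carbocycle to become a benzene ring. As drawn, from left to right, this step is a retro-Diels-Alder loss of carbon dioxide from the bicyclic adduct of a 2-pyrone and an alkyne.

What does the drawing itself settle? The carbocycle runs through C10, C1, C2, C3, C4 and C6. It has double bonds at C1-C10 and C3-C4, the ester group on C10 and the thienyl group on C4. The bridge spans C2 and C6: C2 is joined to the carbonyl carbon C8, C6 is joined to the ring oxygen O7, and C8 and O7 are joined to each other. Two bonds must break, C2-C8 and C6-O7. The drawing stops there. It gives no distance, no height and no position along the path.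

What could be argued from the structures alone? The forecaster reasoned that the driving force would be very large, since a bicyclic lactone gives a benzene ring and a very stable gas molecule. The forecaster concluded that so strongly downhill a step should have an early transition state resembling the reactant. The forecaster expected only modest stretching of both breaking bonds. The forecaster also expected the ester group and the thienyl group to stabilise the delocalising pi system and to lower the barrier slightly.

Each of those claims needs testing, and the lengths are the simplest place to begin. Where do the two bonds start? The calculation has C2-C8 measuring 1.55 Å at the reactant end of the path and C6-O7 measuring 1.46 Å.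

How far has each stretched at the top of the path? Take the carbon-carbon bond on its own: the optimised structure has C2-C8 measuring 1.79 Å at the transition state. The forecast of 2.25 Å for C2-C8 came out 0.46 Å too long. Then the carbon-oxygen bond, with C6-O7 measuring 1.90 Å. The forecast of 1.95 Å for C6-O7 came out 0.05 Å too long, which counts as a hit.

Is this one motion of the bridge, or are two separate events hiding behind one drawing? The structure has a single imaginary frequency of 609i cm-1. In that mode, of the stretching of the two breaking bonds in the imaginary mode, C2-C8 makes up 50%. Along the path the bonds change in one stage.

A distance leaves open how much of each bond remains, so a second measure has to be brought in. By bond order is meant the Wiberg bond order in the IAO basis, by charge the IAO charge, at B3LYP-D3(BJ)/def2-SVP. The two breaking bonds stand at a C2-C8 bond order of 0.60 at the transition state and a C6-O7 bond order of 0.47.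

What has the ring been doing meanwhile? Both of its drawn double bonds have to be checked, and the calculation has a C1-C10 bond order of 1.60 and a C3-C4 bond order of 1.61. Around the bridgehead C2 the ring bonds come to a C2-C1 bond order of 1.13 and a C2-C3 bond order of 1.11. Around the bridgehead C6 they come to a C10-C6 bond order of 1.15 and a C6-C4 bond order of 1.12. The bridge itself still has to become carbon dioxide, and its link between the two bridge atoms stands at an O7-C8 bond order of 1.42.

Raw bond orders say little until they are set against the whole journey from one end of the path to the other. For the first of the two breaking bonds, C2-C8 has made 33% of its change in bond order. For the second, C6-O7 has made 48% of its change in bond order. The two breaking bonds have made 41% of their change in bond order on average. The blind forecast that the transition state would be early does not hold: this is a central transition state.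

That leaves the energies, and they need a stated footing before any value can mean anything. Unless something else is named, an energy here is a free energy (harmonic, 1 atm) at ωB97M-V/def2-TZVP on geometries from B3LYP-D3(BJ)/def2-SVP in the gas phase, and a barrier is counted from the minimum at the reactant end of the path. What separates the two ends of the path? The calculation has a reaction energy in free energy (harmonic, 1 atm) between the minima at the two ends of the path at ωB97M-V/def2-TZVP//B3LYP-D3(BJ)/def2-SVP in the gas phase that comes to -50.8 kcal/mol. And what stands between the reactant and that end? The path passes over an 18.2 kcal/mol barrier in free energy (harmonic, 1 atm) above the minimum at the reactant end of the path at ωB97M-V/def2-TZVP//B3LYP-D3(BJ)/def2-SVP in the gas phase. The blind forecast of 24.0 kcal/mol for the barrier in free energy (harmonic, 1 atm) above the minimum at the reactant end of the path at ωB97M-V/def2-TZVP//B3LYP-D3(BJ)/def2-SVP in the gas phase came out 5.8 kcal/mol too high.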